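`O=c1o[cH:4][cH:9][cH:6][cH:1]1.c1coc([CH:8]=[CH2:2])n1>>O=C1O[C@H:4]2[CH:9]=[CH:6][C@@H:1]1[C@H:8](c1ncco1)[CH2:2]2`

`O=c1o[cH:4][cH:9][cH:6][cH:1]1.Cc1ccc([CH:8]=[CH2:2])cc1>>Cc1ccc([C@H:8]2[C@@H:1]3C(=O)O[C@@H:4]([CH:9]=[CH:6]3)[CH2:2]2)cc1`

The two reactions shown share their class: either one, taken from left to right as drawn, is a Diels-Alder reaction of a 2-pyrone with an alkene.

The single change between the two reactions is the group on C8: the oxazol-2-yl member carries an oxazol-2-yl ring there, bonded through the ring carbon between oxygen and nitrogen, and the 4-methylphenyl member carries a 4-methylphenyl ring. The left-hand side of each reaction holds two molecules. One is the pyrone, a six-membered ring of the ring oxygen, the carbonyl carbon, C1, C6, C9 and C4, in which C1 is bonded to the carbonyl carbon and C4 to the ring oxygen. The other is an alkene with C8 and C2 as its doubly bonded carbons and C2 as the methylene end. The right-hand side of each reaction holds one molecule, a bridged bicycle with C1 and C4 as bridgeheads, linked by three two-atom bridges: C8-C2, C6-C9 and the ester group. Two bonds form, C1-C8 and C4-C2. C8-C2, C1-C6 and C9-C4 each drop to a single bond, and C6-C9 rises to a double bond. The changed group stands on C8 on both sides, so it sits on an atom whose bonds change, and on the right-hand side that atom is bonded to C1 and C2. The methyl group of the 4-methylphenyl member stands further off, on the ring carbon opposite the one bonded to C8.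

The four reaction energies are computed at B3LYP-D3(BJ)/def2-SVP for the gas phase; for both members the reaction energy is taken between the separate, relaxed molecules of the two sides, right-hand side less left-hand side; the same structures, optimised at B3LYP-D3(BJ)/def2-SVP, are used for both kinds of energy, and the harmonic frequencies come from that level; a difference of 1.0 kcal/mol or less is too close to call; above that, the lower reaction energy is the more negative or less positive one; free energy is meant at 298.15 K, with each molecule as an ideal gas at 1 atm; two molecules end as one in both reactions: translation and rotation are given up for vibration, a loss of entropy that the free energy counts and the electronic energy does not.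

Taken in electronic energy, the reaction energy is -23.8 kcal/mol in the oxazol-2-yl member's case and -23.3 kcal/mol in the 4-methylphenyl member's: too close to call, the difference being 0.5 kcal/mol.

In free energy, -5.8 kcal/mol is computed as the reaction energy of the oxazol-2-yl member, -4.6 kcal/mol as that of the 4-methylphenyl member; the oxazol-2-yl member's reaction energy is the lower of the two, by 1.2 kcal/mol.

The 4-methylphenyl member's reaction energy less the oxazol-2-yl member's equals the energy of an exchange on paper, in which the 4-methylphenyl member's reaction runs forwards and the oxazol-2-yl member's backwards.

The step from electronic energy to free energy changes the reaction energy of the oxazol-2-yl member by +18.0 kcal/mol and that of the 4-methylphenyl member by +18.7 kcal/mol; that takes the difference from +0.5 kcal/mol to +1.2 kcal/mol: a change of 0.7 kcal/mol.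

In this class, where 178 pairs of 125 reactions are counted, one reaction energy shifts by 18.7 kcal/mol and a pair's difference by 0.3 kcal/mol (median sizes); in eight pairs out of ten the difference changes by 0.7 kcal/mol at most; a lower member can be named in electronic energy in 124 pairs: in free energy the same member is lower in 109, the other in none, and the call is too close in 15; this pair is one of the pairs counted for the class.

In the case of one more pair from this class, the difference in electronic energy serves as the estimate in free energy, to within 0.7 kcal/mol eight times out of ten; in 109 of the 124 ranked pairs the lower member stays the same; a difference changes by 0.3 kcal/mol in the median, a reaction energy on its own shifts by 18.7 kcal/mol: at least twice as much; agreement between the two settings is counted; the accuracy of the harmonic treatment is a separate matter.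

Carried over unchanged, this pair's difference would be off by 0.7 kcal/mol, within the 0.7 kcal/mol allowed; and a ranking is possible in free energy (the oxazol-2-yl member lower) but not in electronic energy.

How often such an estimate holds was counted on some computed cases of the class; for further cases it may hold less often.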